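How high is the barrier in each of these amides, and which one stands higher? I turn to the drawings. The first is `c1[c:2](c2c(n(nc2)-c2cc(cc(c2)C)C)cc1)[NH:1][C:4](=[O:3])[c:7]1c(C)no[n:6]1`, compound P. The second is `n1([c:13]([C:12](=[O:11])[NH:9][c:10]2ncc(CN)s2)[cH:14]c(C(C)(C)C)n1)Cc1ccccc1`, compound Q. The step, each time, is a rotation about the bond from carbon to nitrogen in an N-aryl amide. I start with what is alike at the moving part. In each amide the nitrogen carries one hydrogen and one aromatic ring carbon. In each the carbonyl carbon sits on a five-membered aromatic ring. Behind both energies and geometries stands a neural network potential, OrbMol v2. Now I read what differs there. In compound P, C4-N1 is the moving bond. N1 holds H1 and C2, and C2 belongs to the six-membered ring of a fused ring system. C4 holds O3 and C7, and C7 belongs to a five-membered ring with two nitrogens and an oxygen. N6 is one of those ring nitrogens, and it is bonded to C7. In compound Q, C12-N9 is the moving bond. N9 holds H9 and C10, and C10 belongs to a five-membered ring with a sulfur and a nitrogen. C12 holds O11 and C13, and C13 belongs to a five-membered ring with two adjacent nitrogens. One of those nitrogens is bonded to C13 and carries a benzyl group.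

I take compound P first and follow the atoms around its axis. At the outset C2 of compound P stands on the side of O3, and at the finish H1 does. At the outset C4-N1 of compound P is 1.36 Å, at the top 1.43 Å, at the finish 1.36 Å. At the outset the contact H1···N6 of compound P is 2.3 Å, at the top 3.4 Å, at the finish 3.9 Å. C2-N1 of compound P turns as well on the way, and the group joined through C4-C7 of compound P turns as well. Energy comes next. Energies are gas-phase electronic energy, counted from the first minimum. I read off a 19.7 kcal/mol barrier for compound P. One starting conformer of each molecule was followed. The step of compound P ends 6.0 kcal/mol above its start.

Now I walk through compound Q in the same order. At the outset C10 of compound Q stands on the side of O11, and at the finish H9 does. The torsion angle O11-C12-N9-C10 of compound Q moves from about 0° through -51° at the top to about -150°. At the top the torsion O11-C12-N9-H9 of compound Q comes to 79°; it is about -175° at the outset and about 10° at the finish. At the top C10 and H9 of compound Q straddle the carbonyl plane and lean toward O11. At the top C12-N9 of compound Q comes to 1.45 Å; it is 1.36 Å at the outset and 1.38 Å at the finish. The total of the bond angles around N9 of compound Q reads about 340° at the top, against 360° at the outset and 356° at the finish. C12-O11 of compound Q moves from 1.22 Å through 1.20 Å at the top to 1.21 Å. The departure from flat about C13-C12 of compound Q is about 20° at the outset, about 10° at the top and about 50° at the finish. N9-C10 of compound Q turns as well on the way. On the energy scale I land on a saddle point 14.5 kcal/mol above the start for compound Q. The step of compound Q ends 3.3 kcal/mol above its start. That leaves a barrier of 11.2 kcal/mol for the way back of compound Q.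

The potential aims to copy ωB97M-V/def2-TZVPD. I set the two climbs side by side. Compound P has the higher barrier, 5.2 kcal/mol above that of compound Q. I look over the drawings again. Compound P carries a phenyl ring with methyl groups on its fused system. Compound Q carries a tertiary butyl group, a benzyl group and an aminomethyl group. The molecules differ in more than the groups beside the axis. I keep one last point about the route in mind. One saddle point was found in each molecule, and more may exist.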